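Start with the bonds that have to be made and broken, and read them off by their labels in `FC(F)(F)[C:8]#[N+:1][O-:9].C[C:3]1=[CH:4]C1>>C[C@:3]12C[C@H:4]1[O:9][N:1]=[C:8]2C(F)(F)F`. As drawn, from left to right, this step is a 1,3-dipolar cycloaddition of a nitrile oxide to an alkene.

What are the two molecules? On the left you have `[O-:9][N+:1]#[C:8]C(F)(F)F`, the nitrile oxide: a chain of three atoms, C8, N1 and O9, with a triple bond between C8 and N1. N1 carries a formal positive charge and O9 a formal negative charge. Beside it stands `C[C:3]1=[CH:4]C1`, the alkene: a three-membered carbon ring with its double bond between C3 and C4, and a methylene carbon linking those two atoms.

What sits at the reacting atoms? C8 bears a trifluoromethyl group, C3 bears a methyl group, and C4 bears a hydrogen.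

Which bonds are new? There are two: C8-C3 forms, and O9-C4 forms. You can see that the two ends of the three-atom chain go to the two ends of the double bond, the carbon end to the methyl-bearing C3 and the oxygen end to the hydrogen-bearing C4.

Does anything break? In the drawing, no bond is lost outright. C3-C4 drops to a single bond, and C8-N1, a triple bond on the left, is a double bond on the right. At the saddle point the reacting atoms form a ring of five atoms.

And what is new in the product, `C[C@:3]12C[C@H:4]1[O:9][N:1]=[C:8]2C(F)(F)F`? It holds a new five-membered ring containing oxygen and nitrogen, fused at C3-C4 to the three-membered ring. N1 and O9 now carry no formal charge, and the trifluoromethyl group on C8 stands beside the new ring. The drawing gives a defined configuration at C3 and at C4.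

B3LYP-D3(BJ)/def2-SVP for energies, geometries and harmonic frequencies alike, ideal gases at 298.15 K and 1 atm each; in this class two molecules meet at the saddle point, and barriers count from the separated molecules. The Gibbs free energy of activation is the electronic barrier plus the changes in zero-point energy and thermal enthalpy, plus the entropy term, which is minus the temperature times the change in entropy. In electronic energy 5.6 kcal/mol, in free energy 19.7 kcal/mol: this reaction's correction comes to +14.1 kcal/mol. By itself the entropy term is +13.8 kcal/mol: two molecules that moved freely are one unit at the saddle point, and that motion is now vibration. 1,460 reactions counted for the class: a median correction of +13.2 kcal/mol, four in five between +11.6 kcal/mol and +14.5 kcal/mol; here it lies inside that range. A margin of 1.6 kcal/mol around the electronic barrier plus 13.2 kcal/mol took in at least four in five of these reactions: keep it for a further reaction. Here: 18.8 kcal/mol by the sum, 19.7 kcal/mol by the calculation: 0.9 kcal/mol apart, inside the margin.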